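I begin with what the forecaster could see. It had the two drawn structures, the list of bonds that change, and the question. It had no number from any calculation.

Here is the reactant: `N[C:7](C[C:5](O)(O)[C:8](=O)O)=[O:4]`. Here is the product: `N[C@@:7]1([O:4][C:8](=O)O)C[C:5]1(O)O`. I read the bonds off the drawings. C5 bears two hydroxyl groups and the acid carbon C8. C7 is the amide carbon, doubly bonded to O4. A methylene group sits between C5 and C7. In the product, C5-C8 is broken. C8-O4 is a new bond, so the acid group now hangs on oxygen. C5-C7 is a new bond as well, and it closes a three-membered ring. C7-O4 drops to a single bond.

Now the forecaster's reasoning. The forecaster argued that C5-C8 would have to stretch a good deal before O4 could reach C8. It reasoned that the amino group and the hydroxyl groups might ease the buildup of positive charge at C7 and C5. The forecaster thought that the acid group could carry negative character. It expected the loss of amide conjugation and the cost of the small ring to outweigh that help, so the barrier should be large. The forecaster judged that the product would lie well above the reactant. From that it expected a late transition state. It guessed that C5-C7 would be fairly short there, and that C8-O4 would be slightly shorter.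

I turn to the calculation.

The saddle point and the energies are the RGD1 data set's: electronic energies at B3LYP-D3/TZVP in the gas phase, each side as the set optimised it. The set assigned the saddle point to this reaction with a trained classifier and reports no path followed from it at a DFT level. Bond orders (Wiberg, IAO basis) and IAO charges are ours, at B3LYP-D3(BJ)/def2-SVP on the set's geometries.

I take the ring closure as my opening question. The optimised saddle point has C5-C7 measuring 1.97 Å at the transition state. On that distance, the forecast of 2.05 Å for C5-C7 came out 0.08 Å too long, which counts as a hit.

Next, the bond from the acid carbon to oxygen. The same geometry shows C8-O4 measuring 1.47 Å. The forecast of 1.95 Å for C8-O4 came out 0.48 Å too long.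

The breaking bond gets a look too. I find C5-C8 measuring 2.23 Å.

How far has each bond come? I go to the bond orders. For the two new bonds: the bond order of C8-O4 at the transition state, 0.78, is larger than that of C5-C7, 0.34. As shares of the change: C5-C7 stands at 37% of its change in bond order at the transition state, and C8-O4 stands at 74% of its change in bond order. For the breaking bond, C5-C8 stands at 70% of its change in bond order. Over all three, the three forming and breaking bonds have made 61% of their change in bond order on average. That brings me to the look of the saddle point: the blind forecast that the transition state would be late holds: the saddle point is late.

Now the energies. Between the two sides the calculation gives a reaction energy of 40.5 kcal/mol. For the way back there is a reverse barrier above the product that comes to 45.5 kcal/mol. The forward climb comes out as a barrier above the reactant that comes to 86.0 kcal/mol. Against that number, the blind forecast of 68.0 kcal/mol for the barrier came out 18.0 kcal/mol too low.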